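`CC(C)(C)[C:4](/[CH:7]=[CH:6]\[O:9][C:3](C)=O)=[O:1]`

Two bonds are at stake, O1-C3 to be made and O9-C3 to be broken, in this step: `CC(C)(C)[C:4](/[CH:7]=[CH:6]\[O:9][C:3](C)=O)=[O:1]>>CC(C)(C)/[C:4](=[CH:7]/[CH:6]=[O:9])[O:1][C:3](C)=O`. I take the left side atom by atom. C4 is a ketone carbon. It carries O1 as its carbonyl oxygen, a tert-butyl group and C7. C7 is doubly bonded to C6. C6 carries O9, and O9 carries C3. C3 is the carbonyl carbon of an acetyl group, with a methyl group and its own oxygen. That gives me a chain: O1, C4, C7, C6, O9. The acetyl group sits on one end of it.

Now the right side. C3 sits on O1. O9 is now an aldehyde oxygen on C6. C4 still holds the tert-butyl group and is doubly bonded to C7. One molecule goes in and one molecule comes out, with the same atoms. The acetyl group keeps its methyl group and its own oxygen. C3 simply trades O9 for O1.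

The chain has to change with it. O1-C4 drops to a single bond. C4-C7 rises to a double bond. C7-C6 drops to a single bond. C6-O9 rises to a double bond. C4 bears the tert-butyl group and C6 bears a hydrogen, so the two ends of the chain differ, and the two sides of the arrow are different compounds.

The step drawn here, read from left to right, is a 1,5-shift of an acyl group between the two oxygens of an enol ester of a 1,3-dicarbonyl compound.

I write down what is open. Does the path run as a single climb and descent, or does it pause on the way? Where along it does the transition state lie? How do the making and the breaking at the acyl carbon line up with each other? How high is the top?

I fix my terms for the walk. Unless something else is named, an energy here is an electronic energy at B3LYP-D3(BJ)/def2-SVP in the gas phase, and a barrier is counted from the minimum at the reactant end of the path. Bond orders are Wiberg bond orders in the IAO basis.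

The atom to watch is C3, with O1 on one side and O9 on the other. I read both of its contacts here. 51% into the stretch of the path in which the bonds change, the electronic energy at B3LYP-D3(BJ)/def2-SVP in the gas phase stands at 12.0 kcal/mol above the minimum at the reactant end of the path; O1-C3 is 1.80 Å long (bond order 0.41), O9-C3 is 1.72 Å long (0.51).

Next I turn to the shape of the whole run. In the calculation, the path runs in one stage. Now the saddle point itself. The transition state comes at 54% of the stretch of the path in which the bonds change. Judged by how far the bond changes have come, the transition state is central.

I take the two bonds at C3 next, each measured against its own total change. O1-C3 reaches half of its change at 56% of the stretch of the path in which the bonds change, and O9-C3 reaches half of its change at 52% of that stretch.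

How high is the top? The path carries a barrier in electronic energy above the minimum at the reactant end of the path at B3LYP-D3(BJ)/def2-SVP in the gas phase that comes to 12.2 kcal/mol. Beside it I set a barrier in electronic energy above the minimum at the reactant end of the path at ωB97M-V/def2-TZVP//B3LYP-D3(BJ)/def2-SVP in the gas phase that comes to 14.7 kcal/mol.

I walk on and look at the same two contacts at C3 once more. 100% into the stretch of the path in which the bonds change, the electronic energy at B3LYP-D3(BJ)/def2-SVP in the gas phase stands at 1.6 kcal/mol above the minimum at the reactant end of the path; O1-C3 is 1.42 Å long (bond order 0.90), O9-C3 is 2.41 Å long (0.05). The point at 100% of that stretch is not the path's end: its energy stands 2.1 kcal/mol above the minimum at the product end of the path. The step has a -0.5 kcal/mol reaction energy in electronic energy between the minima at the two ends of the path at B3LYP-D3(BJ)/def2-SVP in the gas phase.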